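How does this step run, and how high is its barrier?

Let us start with what the drawing puts on and next to the reacting atoms: `C/C=[C:9](/O)[CH2:2][C:7](C)=[O:8]>>C/C=[C:9](/O)[O:8][C:7](C)=[CH2:2]`.

In this step a carbon-oxygen bond forms, a carbon-carbon bond breaks, a carbon-carbon single bond becomes a double bond and a carbon-oxygen double bond becomes a single bond; the steps of its class, steps that start from one molecule, taken from two public data sets and computed anew, all share this pattern of bonds between the same elements. In the steps of one class the same bonds change and the same ones share an atom; the members have at most 10 non-hydrogen atoms.

The reactant is an open chain: an enol and a methyl ketone linked through one methylene carbon, C2. C9 is the enol carbon that bears the hydroxyl group, and it has a double bond to a carbon carrying a methyl group. C2 stands between C9 and C7. C7 is the carbonyl carbon, with a methyl group of its own, and O8 is the carbonyl oxygen.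

Now the changes. The C9-O8 bond forms and the C9-C2 bond breaks. C7-C2 rises to a double bond, and C7-O8 drops to a single bond. At the saddle point the reacting atoms C9, C2, C7 and O8 form a ring of four atoms.

The product is an ether: O8 now bridges C9 and C7, with a carbon-carbon double bond on either side of it. C9 now bears two oxygens, the hydroxyl oxygen and O8. C7 now bears the double bond to C2, and C2 is a methylene end.

In this class one molecule passes through the saddle point; its barriers here are measured from the minimum at the reactant end of the path, at B3LYP-D3(BJ)/def2-SVP, gas phase, on that level's own geometries and harmonic frequencies. The energy that vibrations keep at absolute zero, the zero-point energy, differs between starting point and saddle point: that difference is added to the electronic barrier. A correction of -3.2 kcal/mol leads from this step's barrier of 85.3 kcal/mol in electronic energy to 82.1 kcal/mol with zero-point energy. Among 244 steps of this class the correction runs from -3.3 kcal/mol to -1.3 kcal/mol in four cases of five, with -2.4 kcal/mol as its median; the step told here lies inside that range. With 2.4 kcal/mol taken off, the electronic barrier met the barrier with zero-point energy within 1.1 kcal/mol in at least four of five counted steps; the same serves for a further step of the class. For this step the median correction gives 82.9 kcal/mol, the computed barrier 82.1 kcal/mol: a gap of 0.8 kcal/mol, inside the margin.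

How often such an estimate holds was counted on some computed cases of the class; for further cases it may hold less often.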